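Look at what sits on and next to the reacting atoms in this reaction as drawn: `O=[C:6]=[CH2:2].CC(Cl)=[C:7]=[O:1]>>C/C(Cl)=[C:7]1\[CH2:2][C:6](=O)[O:1]1`. On the left you have two ketenes, `[CH2:2]=[C:6]=O` and `CC(Cl)=[C:7]=[O:1]`. What does C2 carry? Two hydrogens and nothing else: it is the methylene end of the unsubstituted ketene. Its neighbour C6 is the central carbon of that ketene, double-bonded to C2 on one side and to its own oxygen on the other. And the second ketene? Its central carbon is C7, double-bonded to O1 on one side and on the other to a carbon that bears a methyl group and a chlorine atom. The methyl group and the chlorine therefore sit next to C7. On the right stands `C/C(Cl)=C1\CC(=O)O1`.

The step drawn here, read from left to right, is a [2+2] cycloaddition of two ketenes to a 4-alkylidene beta-lactone (the diketene type).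

Now walk through the bonds. Which atoms meet? The methylene carbon C2 meets C7, the central carbon of the other ketene, and a new bond C2-C7 forms. C6 meets O1, and a new bond C6-O1 forms. Those are the two bonds that form, and each ketene offers a different double bond to them: the unsubstituted ketene its carbon-carbon double bond, the other its carbon-oxygen double bond. C2-C6 drops to a single bond. C7-O1 drops to a single bond. Does anything come apart? No bond breaks outright, and all the atoms of both ketenes stay in the one product.

Trace the ring round: C7 is joined to C2, C2 to C6, C6 to O1 and O1 back to C7, so a four-membered ring closes. What becomes of the remaining double bonds? C6 keeps its double bond to its own oxygen, and with O1 beside it that atom is now the carbonyl carbon of the lactone. C7 keeps its double bond to the carbon with the methyl group and the chlorine, and that double bond now stands outside the ring as the alkylidene group of the name. C2 still carries its two hydrogens, and it sits in the ring between C6 and C7.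

A bond's progress is the share made of its change in Wiberg bond order from end to end of the path; the energies, electronic, in the gas phase, at B3LYP-D3(BJ)/def2-SVP, count from the complex of the two partners. The step has a barrier of 20.7 kcal/mol and a reaction energy of -29.1 kcal/mol. At the saddle point C2-C7 measures 1.62 Å (bond order 0.75) and C6-O1 measures 2.46 Å (bond order 0.14). On the mean the two forming bonds have come 44% of their way at the saddle point; the 251 steps of its class computed alike show a median of 33%, eight of ten between 26% and 44%: this step lies at the upper edge of that span, within a point of its end. Of these steps the half with a reaction energy of -30.8 kcal/mol or under has its saddle points at a median of 28%, the other half at 39%: in this class the bonds have come less far at the saddle points of the more downhill steps; this step is of the less downhill half. Its class beside two others computed alike, in the order of their median reaction energies; each gives that median and the median of how far the bonds have come at the saddle points: 3,848 steps of the kind a Diels-Alder reaction: -34.9 kcal/mol, 35%; this step's own class, 251 steps: -30.8 kcal/mol, 33%; 632 steps of the kind an electrocyclic ring opening of a cyclobutenone to a vinylketene: -1.5 kcal/mol, 59%. Of every 100 steps of this step's class 97 have the bond in C2-C7's place further along at the saddle point, 0 the one in C6-O1's place, and in 3 the two are level or no call can be made; in this step C2-C7 is the further along. A next step of this step's class has 11 points to allow for around the class's median: eight of ten or more of its steps keep within that; less far the more downhill that next step is.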